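`c1([c:3]([C@H:1]2[C@@]3(CC[C@@H](C3)C2(C)C)C)[n:8]([n:6]c1C(=O)NC1CCCCC1)-[c:5]1[c:4]([Cl:9])cc(c[cH:7]1)Cl)COC`

Every bond stays in place on both sides of this step: the pyrazole ring, the benzene ring with its chlorines and the bridged cage on C3 are the same at start and end.

`c1([c:3]([C@H:1]2[C@@]3(CC[C@@H](C3)C2(C)C)C)[n:8]([n:6]c1C(=O)NC1CCCCC1)-[c:5]1[c:4]([Cl:9])cc(c[cH:7]1)Cl)COC`

Read the label N8-C5: this bond joins the pyrazole nitrogen to the benzene ring, and it is the moving part. Behind structures and energies stands OrbMol v2 (a neural network potential). What kind of motion is it? The step is a rotation around the bond linking two aromatic rings, through the flat form. Who stands around that bond? Around N8-C5, C3 bears a branched alkyl carbon, N6 is bare, C4 bears a chlorine and C7 bears a hydrogen. What must slide by what? Going through the plane brings C3 past C7 and N6 past C4. A second flat form, C3 beside C4, was left out.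

The forecaster saw crowding on both sides of the moving bond and reasoned that the rings would rest close to perpendicular, keeping the chlorine on C4 clear of the terpene cage, but mistakenly spoke of losing little conjugation, when such a twist removes nearly all conjugation between the rings. This passage looked the easier of the two, as the small hydrogen on C7 went by the bulky side and chlorine went by N6, whereas chlorine against the cage seemed far worse. Even so, the forecaster judged the flat form costly, for the hydrogen on C7 had to press against C1 and its surroundings. The best relief seemed to lie in turning the hydrogen on C1 toward the aryl ring, yet the methoxymethyl group beyond C3 appeared to limit that turn. Chlorine on C4 was thought to meet the lone pair of N6 with some repulsion, though short of a true clash. Splayed angles at N8 and C5, some ring puckering and regained conjugation were counted on to repay only part of the cost, and the forecaster settled on a middling barrier.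

Now turn to the calculation. Energies are gas-phase electronic energy, counted from the first minimum. The step costs a barrier of 15.7 kcal/mol. A single initial conformer underlies the barrier. The forecast of 11.5 kcal/mol for the barrier lay 4.2 kcal/mol too low. The second minimum sits 2.1 kcal/mol above the first. The final form faces a return barrier of 13.6 kcal/mol.

How far do the rings turn? At the top of the barrier the twist of one ring against the other comes to 5°; it is about 75° in the starting form and about 80° in the final form. For the twist at the start the forecast came to 80°, about 5° too wide. Where do the atoms meet? At the top of the barrier, where C3 meets C7, C1···H7 is down to 2.40 Å. On the edge where N6 faces C4, the closest contact at the top of the barrier is N6···Cl9 at 2.83 Å. How does the frame respond? In the starting form the angle N8-C5-C7 is 121°, at the top of the barrier 117°, in the final form 121°. N8-C5 is 1.42 Å in the starting form, 1.42 Å at the top of the barrier and 1.43 Å in the final form. The torsion C3-N8-C5-C4 is 173° at the top of the barrier. Keep one last note beside these numbers. The potential approximates ωB97M-V/def2-TZVPD.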